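The case discussed here is a ring opening, drawn as `O=[C:9]1[CH:7]=[C:6](c2ccccn2)[C@@H:3]1Cl>>O=[C:9]=[CH:7]/[C:6](c1ccccn1)=[CH:3]\Cl`. The left side is a four-membered ring of carbon atoms, C9, C7, C6 and C3, and each ring atom carries something different. C9 is the carbonyl carbon, double-bonded to its oxygen and joined in the ring to C7 and C3. C7 bears one hydrogen and shares the ring's double bond with C6. C6 carries a six-membered ring with one nitrogen atom, attached through the carbon next to that nitrogen. C3 is the saturated ring carbon, with one hydrogen and one chlorine atom, and it is drawn as a stereocentre. The chlorine therefore stands directly on one end of the bond between C3 and C9, and the nitrogen-bearing ring stands on the neighbour of that same end.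

The right side is an open chain. C9 is now the middle carbon of a ketene unit, double-bonded to both its oxygen and C7. C7 is singly bonded to C6, which still holds the nitrogen-bearing ring and is double-bonded to C3. C3 keeps its hydrogen and its chlorine, and with three neighbours it is a stereocentre no longer. Set side by side, the two drawings give one bond that breaks and three that change order. C9-C3 breaks, and that opens the ring. C7-C6 drops to a single bond. C6-C3 rises to a double bond, and C9-C7 rises to a double bond. The nitrogen-bearing ring, the carbon-oxygen double bond and the carbon-chlorine bond are drawn unchanged on both sides.

Each number in a solvent rests on single points at the gas-phase geometries, in electronic energy at B3LYP-D3(BJ)/def2-SVP, and is set against the gas phase; the barrier is counted from the minimum at the reactant end of the path; up to 0.5 kcal/mol counts as about the same. For this ring opening, the calculation gives a barrier of 31.7 kcal/mol in the gas phase. In the conductor-like model acetonitrile raises the barrier by 1.9 kcal/mol and toluene raises it by 1.1 kcal/mol. In SMD acetonitrile raises the barrier by 2.3 kcal/mol and toluene raises it by 1.6 kcal/mol. Which of the two continuum models is used, the conductor-like one or SMD, moves the barrier by no more than 0.5 kcal/mol for either solvent. The charges are IAO charges. The labelled atoms are the ring carbons C9, C7, C6 and C3 as drawn, and the bonds that change at them are these: C9-C3 breaks, C7-C6 drops to a single bond, C6-C3 rises to a double bond and C9-C7 rises to a double bond. The labelled atoms bear 0.21 e more charge, whatever its sign, at the transition state than at the reactant end of the path. Take 100 steps computed alike whose labelled atoms bear over 0.10 e more charge, signs aside, at the transition state: acetonitrile in the conductor-like model lowers the barrier in 64 of them, leaves it about the same in 20 and raises it in 16; this step is among the 16 with the higher barrier; in SMD acetonitrile raises this step's barrier.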